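`C[C@@]12C(=O)C[C@@H:5]1[NH:7]2`

N7-H5 has to be made and C5-H5 has to be broken in `C[C@@]12C(=O)C[C@@H:5]1[NH:7]2>>C[C@@]12C(=O)C[C-:5]1[NH2+:7]2`. A hydrogen-nitrogen bond forms and a carbon-hydrogen bond breaks: this step and the other members of its class, steps that start from one molecule, taken from two public data sets and computed anew, share this pattern of bonds. The class takes in which changing bonds share an atom and leaves out all else in a structure; in size the members go up to 9 non-hydrogen atoms. The reactant is a small bicyclic ketone with seven non-hydrogen atoms. Its two rings share one carbon-carbon bond, the bond between C5 and an unlabelled quaternary carbon. One ring has three members: C5, N7 and that quaternary carbon. The other ring has four members: C5, the quaternary carbon, the carbonyl carbon and a methylene carbon. The quaternary carbon bears a methyl group and is bonded to the carbonyl carbon, and the methylene carbon links the carbonyl carbon to C5. C5 carries H5 as its one hydrogen, and its other three bonds go to the methylene carbon, the quaternary carbon and N7. N7 is a secondary amine nitrogen: it carries one hydrogen of its own and is bonded to C5 and the quaternary carbon. The reactant has no formal charges. H5 passes from C5 to N7, its direct neighbour. In the product N7 bears two hydrogens and a formal positive charge, while C5 bears no hydrogen and a formal negative charge, and the molecule is neutral overall. Gas phase, electronic energies, barriers from the minimum at the reactant end of the path; the geometries come from B3LYP-D3(BJ)/def2-SVP. From B3LYP-D3(BJ)/def2-SVP to ωB97M-V/def2-TZVP this step's barrier goes from 65.7 kcal/mol to 63.9 kcal/mol: by -1.8 kcal/mol. Its class, 223 steps computed alike, has a median of -0.8 kcal/mol for that change, with eight of ten from -2.2 kcal/mol to +1.9 kcal/mol: this step lies inside that span. Here the allowance outweighs the class's median move, -0.8 kcal/mol; the barrier at ωB97M-V/def2-TZVP of a next step computed alike is estimated by its barrier at B3LYP-D3(BJ)/def2-SVP with the class's median added, give or take 2.7 kcal/mol: of the steps counted, eight of ten or more bear that out. This step's own barriers, 65.7 kcal/mol at B3LYP-D3(BJ)/def2-SVP and 63.9 kcal/mol at ωB97M-V/def2-TZVP, differ by 1.8 kcal/mol; the class's median added gives a sum of 64.9 kcal/mol, 1.0 kcal/mol away: within the allowance. This step is itself among the 223 steps counted.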